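`COCC[S:2]C.C=C[CH2:6][Br:4]`

Notes for later, starting from the drawing. S2 is a sulfide sulfur carrying two carbon groups: a methyl group and a chain of two methylene carbons that ends in a methoxy group. That puts an ether oxygen two carbons away from S2. On the other partner, C6 is a methylene carbon holding Br4, and right next to it stands a carbon-carbon double bond. The whole step as drawn: `COCC[S:2]C.C=C[CH2:6][Br:4]>>C=C[CH2:6][S@+:2](C)CCOC.[Br-:4]`.

As drawn, from left to right, this step is a bimolecular alkylation of a sulfide by an alkyl halide to a sulfonium salt.

Two bonds are on the list. S2-C6 forms and C6-Br4 breaks. On the right, S2 carries three carbons, the methyl group, the methoxy-ending chain and C6, and has a formal positive charge. Br4 stands alone as bromide with a formal negative charge. The double bond and the ether oxygen appear in neither change. The drawing gives the bonds and stops there; what is open is where the energy maximum lies and how the two changes at C6 are timed.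

Conventions for what comes next. Barriers are counted from the complex of the two partners; unless something else is named they are given in electronic energy, in a conductor-like polarizable continuum model of acetonitrile, at B3LYP-D3(BJ)/ma-def2-SVP (with p functions on hydrogen); the geometries were optimised in that medium too. By bond order is meant the Wiberg bond order in the IAO basis.

C6 is the atom to keep an eye on. Where does the transition state lie? The transition state comes at 45% of the stretch of the path in which the bonds change. How high does it stand? The climb to it comes out as a barrier of 8.8 kcal/mol in electronic energy above the complex of the two partners at B3LYP-D3(BJ)/ma-def2-SVP (with p functions on hydrogen) in a conductor-like polarizable continuum model of acetonitrile. Alongside it stands a barrier of 16.9 kcal/mol in electronic energy above the complex of the two partners at ωB97M-V/def2-TZVP//B3LYP-D3(BJ)/ma-def2-SVP (with p functions on hydrogen) in a conductor-like polarizable continuum model of acetonitrile.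

How far have the bonds changed at that point? The two forming and breaking bonds have made 44% of their change in bond order at the transition state, on average: by that measure (under 40% early, over 60% late) it is central; where it lies on the way, in per cent of the stretch, is another measure. Which of the two has come further there? C6-Br4 is further along than S2-C6 at the transition state.

Do S2-C6 and C6-Br4 change together or one after the other? Along the path C6-Br4 changes before S2-C6. Along the path the bonds change in one stage. At which points of the stretch is each of them half changed? C6-Br4 is half changed at 39% of the stretch of the path in which the bonds change; S2-C6 is half changed at 62% of that stretch.

Both bonds at C6 are the ones to read next. 50% into the stretch of the path in which the bonds change, the electronic energy at B3LYP-D3(BJ)/ma-def2-SVP (with p functions on hydrogen) in a conductor-like polarizable continuum model of acetonitrile stands at 8.7 kcal/mol above the complex of the two partners; S2-C6 is 2.60 Å long (bond order 0.32), C6-Br4 is 2.65 Å long (0.34).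

Then the bond to watch is S2-C6. 96% into that stretch the energy stands at -2.8 kcal/mol; S2-C6 is 2.03 Å long (bond order 0.82), C6-Br4 is 3.14 Å long (0.04). At 96% of that stretch the path is not yet at its end: the energy there lies 9.1 kcal/mol above the minimum at the product end of the path. The calculation gives a -11.9 kcal/mol reaction energy in electronic energy between the minima at the two ends of the path at B3LYP-D3(BJ)/ma-def2-SVP (with p functions on hydrogen) in a conductor-like polarizable continuum model of acetonitrile.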